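Two structures go in and one comes out: `C[N+:5](=[CH2:3])[N-:8]C(=O)C(F)(F)F.CS(=O)(=O)[C:1](C)=[CH2:2]>>CS(=O)(=O)[C@:1]1(C)[N:8](C(=O)C(F)(F)F)[N:5](C)[CH2:3][CH2:2]1`. The forecaster reasoned that the trifluoroacetyl group on N8 would draw the negative charge into its carbonyl and damp the nucleophilicity of that nitrogen.

The step drawn here, read from left to right, is a 1,3-dipolar cycloaddition of an azomethine imine to an alkene.

Partner A is `[CH2:3]=[N+:5](C)[N-:8]C(=O)C(F)(F)F`, which bears C3, N5 and N8, and partner B is `[CH2:2]=[C:1](C)S(C)(=O)=O`, which bears C1 and C2.

I read the drawing next and commit to it. N5 carries a methyl group. N8 carries the trifluoroacetyl group. C3 is the methylene end of the dipole. C2 is the methylene end of the alkene, and C1 bears a methyl group and the methylsulfonyl group. Two bonds form: C3-C2 and N8-C1. C3-N5 drops to a single bond. C2-C1 drops to a single bond. The product is a five-membered ring that holds both nitrogens.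

Now the forecaster's lengths. The forecaster reasoned that C3-C2 would link two open methylene carbons. It expected that bond to be the shorter one at the transition state. The forecaster judged that N8-C1 should stay long because the lone pair of N8 would be tied up by the acyl group and C1 would be turning quaternary. The forecaster argued that this new quaternary carbon beside the sulfonyl group would push the barrier upward. It thought the damped nitrogen would push the same way. The forecaster pictured a central transition state for this ring closure.

I leave the drawing here and turn to the calculation. The path has a single stage.

I pin down the end point of the path. The ring ends up with a C3-C2 distance of 1.54 Å at the product end of the path and an N8-C1 distance of 1.47 Å.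

Now I go to the saddle point and take the carbon-carbon bond. The optimised structure has a C3-C2 distance of 2.19 Å at the transition state. The forecast of 2.15 Å for C3-C2 is 0.04 Å shorter than the calculated value and counts as a hit.

I move to the other forming bond. The same structure carries an N8-C1 distance of 2.39 Å. The forecast of 2.55 Å for N8-C1 is 0.16 Å longer than the calculated value.

Lengths alone leave me unsure how far the bonds have come, so I need bond orders. Charges are IAO charges and bond orders are Wiberg bond orders in the IAO basis, at B3LYP-D3(BJ)/def2-SVP. The calculation has a C3-C2 bond order of 0.35 at the transition state and an N8-C1 bond order of 0.21. The two drawn double bonds stand at a C3-N5 bond order of 1.44 and a C2-C1 bond order of 1.57. C3-C2 has made 35% of its change in bond order. N8-C1 has made 22% of its change in bond order. The two forming bonds have made 28% of their change in bond order on average. For the balance of the two bonds I note a synchronicity of 0.77 at the transition state. The blind forecast that the transition state would be central does not hold: the transition state is early.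

What about charge passing between the partners? The saddle point shows a net charge of -0.02 e on partner A at the transition state and a net charge of 0.02 e on partner B at the transition state.

The frontier orbitals come next. Partner A has the HOMO of partner A at -6.7 eV at B3LYP-D3(BJ)/def2-SVP and the LUMO of partner A at -2.2 eV at B3LYP-D3(BJ)/def2-SVP. Partner B has the HOMO of partner B at -7.7 eV at B3LYP-D3(BJ)/def2-SVP and the LUMO of partner B at -1.0 eV at B3LYP-D3(BJ)/def2-SVP. The gap from the HOMO of partner A to the LUMO of partner B at B3LYP-D3(BJ)/def2-SVP, 5.7 eV, and the gap from the HOMO of partner B to the LUMO of partner A at B3LYP-D3(BJ)/def2-SVP, 5.5 eV, are about the same.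

That leaves the energy, and I settle the convention now. The level is M06-2X/def2-TZVP//B3LYP-D3(BJ)/def2-SVP in the gas phase and the energies are given in electronic energy, unless something else is named; a barrier is counted from the complex of the two partners. The transition state computed for this step is the exo one; the endo one lies lower in energy.

Bending the partners comes at a price. The electronic distortion energy of partner A at B3LYP-D3(BJ)/def2-SVP in the gas phase, 22.4 kcal/mol, is larger than that of partner B, 13.4 kcal/mol. Against that price stands an electronic interaction energy of -31.3 kcal/mol between the two distorted partners at the transition state at B3LYP-D3(BJ)/def2-SVP in the gas phase.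

I look at the whole path once. Its two ends are separated by a -44.6 kcal/mol reaction energy in electronic energy between the minima at the two ends of the path at M06-2X/def2-TZVP//B3LYP-D3(BJ)/def2-SVP in the gas phase.

Now the pass itself. One figure for it is a barrier in electronic energy above the separated molecules at B3LYP-D3(BJ)/def2-SVP in the gas phase that comes to 4.4 kcal/mol. The figure I came for is a barrier in electronic energy above the complex of the two partners at M06-2X/def2-TZVP//B3LYP-D3(BJ)/def2-SVP in the gas phase that comes to 12.9 kcal/mol. The blind forecast of 17.0 kcal/mol for the barrier in electronic energy above the complex of the two partners at M06-2X/def2-TZVP//B3LYP-D3(BJ)/def2-SVP in the gas phase lies 4.1 kcal/mol over the calculated value.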